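Two fluorines stand out in the step as drawn, `F[C@@H:5]([CH:9]=[CH2:7])[CH2:8][C:3](F)=[CH2:2]>>F/[CH:5]=[CH:9]\[CH2:7][CH2:2][C:3](F)=[CH2:8]`: one sits on C5 and the other on C3. C5 is bonded to C9 of the terminal alkene and to the methylene carbon C8. C3 is the inner carbon of the second alkene, next to C8 on one side and doubly bonded to C2 on the other.

What changes? C7-C2 forms and C5-C8 breaks. C9-C5 and C8-C3 each rise to a double bond, while C7-C9 and C3-C2 each drop to a single bond. At the saddle point the reacting atoms form a ring of six atoms, in a chair.

The step drawn here, read from left to right, is a Cope rearrangement.

What should the structures lead one to expect? The forecaster reasoned that the fluorine on C5 would weaken C5-C8 a little and help the allyl-like fragment around C9 and C5. It thought the fluorine on C3 would give mild help at that position. The forecaster expected only a slight lowering from the barrier of the parent without fluorine. For the reaction energy, the forecaster reasoned that turning a terminal alkene into an internal one would gain stability. It argued that fluorine moving from a saturated carbon to an alkene carbon would cost some. The forecaster concluded that these effects would largely cancel and leave the step slightly downhill.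

How high is the barrier? Unless something else is named, an energy here is an electronic energy at ωB97M-V/def2-TZVP on geometries from B3LYP-D3(BJ)/def2-SVP in the gas phase and a barrier is counted from the reactant at its lowest located minimum. The calculation finds a barrier that comes to 40.4 kcal/mol above the reactant at its lowest located minimum, in electronic energy at ωB97M-V/def2-TZVP//B3LYP-D3(BJ)/def2-SVP in the gas phase. The blind forecast of 31.0 kcal/mol for the barrier in electronic energy above the reactant at its lowest located minimum at ωB97M-V/def2-TZVP//B3LYP-D3(BJ)/def2-SVP in the gas phase proved 9.4 kcal/mol too low.

What does the kind of energy change? Zero-point energy enters with a barrier that comes to 39.4 kcal/mol above the reactant at its lowest located minimum, in electronic energy with zero-point energy at ωB97M-V/def2-TZVP//B3LYP-D3(BJ)/def2-SVP in the gas phase. Enthalpy comes next, with a barrier that comes to 38.8 kcal/mol above the reactant at its lowest located minimum, in enthalpy at ωB97M-V/def2-TZVP//B3LYP-D3(BJ)/def2-SVP in the gas phase. At B3LYP-D3(BJ)/def2-SVP in the gas phase, enthalpy in place of electronic energy lowers the barrier, counted from the reactant at its lowest located minimum, by 1.6 kcal/mol. Free energy brings in a barrier that comes to 40.9 kcal/mol above the reactant at its lowest located minimum, in free energy (harmonic, 1 atm) at ωB97M-V/def2-TZVP//B3LYP-D3(BJ)/def2-SVP in the gas phase. At B3LYP-D3(BJ)/def2-SVP in the gas phase, free energy (harmonic, 1 atm) in place of electronic energy moves the barrier, counted from the reactant at its lowest located minimum, by 0.5 kcal/mol: the two values count as about the same. The treatment of low modes yields a barrier that comes to 40.3 kcal/mol above the reactant at its lowest located minimum, in free energy (low modes after Grimme, 1 atm) at ωB97M-V/def2-TZVP//B3LYP-D3(BJ)/def2-SVP in the gas phase.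

The standard state of a free energy fixes the concentration of dissolved species to which that free energy refers. With this standard state changed, the calculation reports a barrier that comes to 40.9 kcal/mol above the reactant at its lowest located minimum, in free energy (harmonic, 1 M) at ωB97M-V/def2-TZVP//B3LYP-D3(BJ)/def2-SVP in the gas phase. The low-mode treatment then yields a barrier that comes to 40.3 kcal/mol above the reactant at its lowest located minimum, in free energy (low modes after Grimme, 1 M) at ωB97M-V/def2-TZVP//B3LYP-D3(BJ)/def2-SVP in the gas phase.

From where is the count taken? Each barrier so far starts from the reactant at its lowest located minimum. The other starting point gives a barrier that comes to 38.8 kcal/mol above the minimum at the reactant end of the path, in electronic energy at ωB97M-V/def2-TZVP//B3LYP-D3(BJ)/def2-SVP in the gas phase.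

Where does the step lead? The path closes on a -1.1 kcal/mol reaction energy between the minima at the two ends of the path, in electronic energy at ωB97M-V/def2-TZVP//B3LYP-D3(BJ)/def2-SVP in the gas phase. The geometry level shows a -1.9 kcal/mol reaction energy between the minima at the two ends of the path, in electronic energy at B3LYP-D3(BJ)/def2-SVP in the gas phase. Another count yields a 0.4 kcal/mol reaction energy between the reactant and the product, each at its lowest located minimum, in electronic energy at ωB97M-V/def2-TZVP//B3LYP-D3(BJ)/def2-SVP in the gas phase. The blind forecast of -2.0 kcal/mol for the reaction energy in electronic energy between the reactant and the product, each at its lowest located minimum at ωB97M-V/def2-TZVP//B3LYP-D3(BJ)/def2-SVP in the gas phase proved 2.4 kcal/mol too low.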